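`CCCn1c(=O)c2n[c:8]([C@H:5]3[CH2:4][CH2:7][C@H:3]([CH2:2]O)[CH2:1][CH2:6]3)[nH]c2n(CCC)c1=O`

Start with what hangs on the ring. At one end, C5 carries C8, a carbon of the imidazole part of a fused xanthine core; that core also bears a pair of propyl chains and a pair of carbonyl groups. At the opposite end, C3 carries C2, a methylene group ending in a hydroxyl. Here is the whole molecule: `CCCn1c(=O)c2n[c:8]([C@H:5]3[CH2:4][CH2:7][C@H:3]([CH2:2]O)[CH2:1][CH2:6]3)[nH]c2n(CCC)c1=O`. The moving part is the carbocycle C5-C4-C7-C3-C1-C6, closed by the C6-C5 bond. What happens here is a cyclohexane ring leaving its chair. No bond forms or breaks, and the drawing stays the same from start to end, with its stereo marks at C5 and C3. Everything in the story lives in the ring's shape, and the line drawing leaves that shape open.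

Questions for the drawing: how do C8 and C2 sit on the starting ring? What shape does the ring reach at the far end? Does the total pucker change steadily along the path? How far apart are the ends in energy, and how tall is the saddle between them?

The structures and energies were produced by OrbMol v2 (a neural network potential). The xanthine core and the hydroxymethyl arm act here as the ring's passengers, attached through C5-C8 and C3-C2. In the chair, C8 on C5 is equatorial and C2 on C3 is equatorial. A chair stands at the start and a boat-like form at the end. The potential was trained to match ωB97M-V with def2-TZVPD. In the chair the total pucker of the ring is 0.57 Å, at the top of the barrier 0.59 Å, in the boat-like form 0.76 Å.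

Now the energies. Barriers start from the first minimum, in gas-phase electronic energy, unless noted. The second minimum sits 6.9 kcal/mol above the first in electronic energy. In free energy at 298 K, the end minus the start is 7.2 kcal/mol. The boat-like form needs 4.6 kcal/mol in electronic energy for the reverse step. The ring makes a climb of 11.5 kcal/mol in electronic energy to the saddle point, and thermal corrections give a free energy barrier of 11.5 kcal/mol at 298 K (Grimme's treatment of low modes). The path started from one initial conformer. These notes follow a single path, joining the drawn chair to the boat-like form through one saddle point. Other ways out of this chair, and the other chair, were not computed.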